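`o1[cH:8][cH:1][cH:4][cH:7]1.C[C:2](C=O)=[CH2:6]`

Six atoms make up the ring in which the bonds change: C8, C1, C4 and C7 on one partner, C6 and C2 on the other. C8, C1, C4 and C7 belong to `o1[cH:8][cH:1][cH:4][cH:7]1`, a five-membered ring with one oxygen. C8 and C7 are the two carbons bonded to that oxygen, and C1 and C4 are the other two ring carbons, bonded to each other. C6 and C2 belong to `C[C:2](C=O)=[CH2:6]`: C6 is the methylene end of the double bond, and C2 is the other end, carrying the methyl group and the aldehyde group.

Reading across the arrow, two bonds form, C8-C6 and C7-C2. C1-C4 rises to a double bond. C8-C1 drops to a single bond, C4-C7 drops to a single bond, and C6-C2 drops to a single bond. Nothing breaks outright, and all six of these bonds lie in the ring of six atoms. The oxygen stays bonded to C8 and C7 and ends up as a one-atom bridge between them. Note to self, keep the pairing straight: C8 goes with C6, the methylene end, and C7 goes with C2, the carbon with the two groups.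

So where is the fork? Both paths make and change exactly the same bonds, and they go by name: the endo path, `o1[cH:8][cH:1][cH:4][cH:7]1.C[C:2](C=O)=[CH2:6]>>C[C@@:2]1(C=O)[C@H:7]2O[C@H:8]([CH:1]=[CH:4]2)[CH2:6]1`, and the exo path, `o1[cH:8][cH:1][cH:4][cH:7]1.C[C:2](C=O)=[CH2:6]>>C[C@@:2]1(C=O)[C@@H:7]2O[C@@H:8]([CH:1]=[CH:4]2)[CH2:6]1`. The drawn products, `C[C@:2]1(C=O)[CH2:6][C@H:8]2[CH:1]=[CH:4][C@@H:7]1O2` for endo and `C[C@:2]1(C=O)[CH2:6][C@@H:8]2[CH:1]=[CH:4][C@H:7]1O2` for exo, have the same connections and differ in the stereo marks at C7 and C8. In both transition states the aldehyde carbonyl group is s-cis to the C6-C2 double bond, with the reacting atoms in a ring of six.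

Open questions for later me: how far has each new bond come at each transition state? How high is each barrier? Do the two transition states differ in anything beyond the name?

Bond progress needs a yardstick: by bond order is meant the Wiberg bond order in the IAO basis, at B3LYP-D3(BJ)/def2-SVP.

Endo path. Its saddle point has 1.85 Å for C8-C6 and 2.63 Å for C7-C2 at the endo transition state. Which of the two new bonds has come further here? At the endo transition state, C8-C6 is further along than C7-C2.

Now the walk along the exo path. The optimised structure has 1.87 Å for C8-C6 and 2.54 Å for C7-C2 at the exo transition state. And which new bond has come further on this path? At the exo transition state, C8-C6 is further along than C7-C2.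

Those are geometries; next come the heights. The level is ωB97M-V/def2-TZVP//B3LYP-D3(BJ)/def2-SVP in the gas phase and the energies are given in electronic energy, unless something else is named; a barrier is counted from the separated molecules. How high does each saddle point stand? The barrier in electronic energy above the separated molecules at ωB97M-V/def2-TZVP//B3LYP-D3(BJ)/def2-SVP in the gas phase on the exo path, 22.5 kcal/mol, and that on the endo path, 21.6 kcal/mol, are about the same. Written as one gap, the barrier in electronic energy above the separated molecules at ωB97M-V/def2-TZVP//B3LYP-D3(BJ)/def2-SVP in the gas phase of the endo path and that of the exo path lie 0.9 kcal/mol apart, which counts as about the same. On the verdict, the endo path and the exo path lie too close to name a winner.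

Now to what sets the two transition states apart, one question at a time. Start with what they share: the two paths are about the same in the C8-C6 distance, the share of its change in bond order that C8-C6 has made and the share of its change in bond order that C7-C2 has made, all at the transition state. The difference sits in the remaining distance. How long is the bond between C7 and C2 on each path? C7-C2 at the endo transition state, 2.63 Å, is longer than that bond at the exo transition state, 2.54 Å. Where does each saddle point stand between the two ends of its path? The transition state is central in both paths.

Each path ends in its own drawn product. How do the two reaction energies compare? The reaction energy in electronic energy between the separate, relaxed molecules of the two sides at ωB97M-V/def2-TZVP//B3LYP-D3(BJ)/def2-SVP in the gas phase on the exo path, -9.9 kcal/mol, and that on the endo path, -9.4 kcal/mol, are about the same. The level used for the geometries has its own pair of barriers: the barrier in electronic energy above the separated molecules at B3LYP-D3(BJ)/def2-SVP in the gas phase on the endo path, 15.8 kcal/mol, is lower than that on the exo path, 17.4 kcal/mol.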